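`Br[C:4](=[CH2:7])[CH:2]=[O:1].C1C[CH:5]=[CH:8]O1`

Let us start with the bonds. Two bonds have to be made, C7-C5 and O1-C8, and no bond is cut outright. We write the whole step on the board: `Br[C:4](=[CH2:7])[CH:2]=[O:1].C1C[CH:5]=[CH:8]O1>>Br[C:4]1=[CH:2][O:1][C@H:8]2OCC[C@H:5]2[CH2:7]1`.

One partner is `Br[C:4](=[CH2:7])[CH:2]=[O:1]`. In it O1 is doubly bonded to C2, C2 is singly bonded to C4, C4 carries the bromine and is doubly bonded to the methylene carbon C7. The chain O1, C2, C4, C7 offers its two ends. The other partner is `C1C[CH:5]=[CH:8]O1`, a five-membered ring with one oxygen, in which C8 sits next to that oxygen and is doubly bonded to C5.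

Now we follow the lines. C7-C5 forms and O1-C8 forms. C7-C4 drops to a single bond, C2-O1 drops to a single bond, and C5-C8 drops to a single bond. C4-C2 rises to a double bond. What we end with is `Br[C:4]1=[CH:2][O:1][C@H:8]2OCC[C@H:5]2[CH2:7]1`, where a new six-membered ring shares the C5-C8 edge with the old five-membered one. At the saddle point the reacting atoms form a ring of six atoms, and the approach is endo.

Before any energy goes on the board, we fix our convention: the level is B3LYP-D3(BJ)/def2-SVP in the gas phase and the energies are given in electronic energy, unless something else is named; a barrier is counted from the separated molecules. The saddle point and the minima on both sides are optimised at that level, and every other level we name is a single point on those structures.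

What do we want to know? How high is the barrier at the geometry's own level? What does each of the other four levels do to that number, which way and by how much?

We take the shifts before the barriers, keeping the same functional name and changing the basis set as our opening move. In electronic energy in the gas phase, the change from B3LYP-D3(BJ)/def2-SVP to B3LYP-D3(BJ)/def2-TZVP//B3LYP-D3(BJ)/def2-SVP raises the barrier, counted from the separated molecules, by 4.7 kcal/mol. Then we go through the other functional names in turn. In electronic energy in the gas phase, the change from B3LYP-D3(BJ)/def2-SVP to M06-2X/6-31G(d)//B3LYP-D3(BJ)/def2-SVP raises the barrier, counted from the separated molecules, by 3.6 kcal/mol. For the next one, in electronic energy in the gas phase, the change from B3LYP-D3(BJ)/def2-SVP to PBE0-D3(BJ)/def2-SVP//B3LYP-D3(BJ)/def2-SVP lowers the barrier, counted from the separated molecules, by 1.7 kcal/mol. And for the remaining level, in electronic energy in the gas phase, the change from B3LYP-D3(BJ)/def2-SVP to ωB97X-D/def2-TZVP//B3LYP-D3(BJ)/def2-SVP raises the barrier, counted from the separated molecules, by 7.7 kcal/mol.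

Now the barriers themselves, in the same order. At the starting point the calculation finds a 6.2 kcal/mol barrier in electronic energy above the separated molecules at B3LYP-D3(BJ)/def2-SVP in the gas phase. Next on the board we write a 10.9 kcal/mol barrier in electronic energy above the separated molecules at B3LYP-D3(BJ)/def2-TZVP//B3LYP-D3(BJ)/def2-SVP in the gas phase. Below it stands a 9.9 kcal/mol barrier in electronic energy above the separated molecules at M06-2X/6-31G(d)//B3LYP-D3(BJ)/def2-SVP in the gas phase. The fourth entry is a 4.5 kcal/mol barrier in electronic energy above the separated molecules at PBE0-D3(BJ)/def2-SVP//B3LYP-D3(BJ)/def2-SVP in the gas phase. The fifth is a 13.9 kcal/mol barrier in electronic energy above the separated molecules at ωB97X-D/def2-TZVP//B3LYP-D3(BJ)/def2-SVP in the gas phase.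

The reaction energies get their own corner of the board, same order again. For the geometry's own level we have a reaction energy in electronic energy between the separate, relaxed molecules of the two sides at B3LYP-D3(BJ)/def2-SVP in the gas phase that comes to -36.7 kcal/mol. Then comes a reaction energy in electronic energy between the separate, relaxed molecules of the two sides at B3LYP-D3(BJ)/def2-TZVP//B3LYP-D3(BJ)/def2-SVP in the gas phase that comes to -29.1 kcal/mol. Under that we note a reaction energy in electronic energy between the separate, relaxed molecules of the two sides at M06-2X/6-31G(d)//B3LYP-D3(BJ)/def2-SVP in the gas phase that comes to -42.3 kcal/mol. The next single point yields a reaction energy in electronic energy between the separate, relaxed molecules of the two sides at PBE0-D3(BJ)/def2-SVP//B3LYP-D3(BJ)/def2-SVP in the gas phase that comes to -45.5 kcal/mol. The closing line of the column is a reaction energy in electronic energy between the separate, relaxed molecules of the two sides at ωB97X-D/def2-TZVP//B3LYP-D3(BJ)/def2-SVP in the gas phase that comes to -35.1 kcal/mol.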